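`Cl[c:4]1o[cH:2][cH:7][cH:6]1.COC(OC)[CH:1]=[O:8]`

How much can one group on C4 change a cycloaddition in which C4 itself takes on a new bond?

The chloro member runs as `Cl[c:4]1o[cH:2][cH:7][cH:6]1.COC(OC)[CH:1]=[O:8]>>COC(OC)[C@H:1]1[C@@H:2]2O[C@@:4](Cl)([CH:6]=[CH:7]2)[O:8]1`, and the methoxy member as `CO[c:4]1o[cH:2][cH:7][cH:6]1.COC(OC)[CH:1]=[O:8]>>COC(OC)[C@@H:1]1[C@H:2]2O[C@:4](OC)([CH:6]=[CH:7]2)[O:8]1`. In the chloro member the five-membered ring carries a chlorine on C4, and the ring oxygen links C4 to C2. In the methoxy member a methoxy group takes the place of that chlorine, and nothing else differs. The carbonyl of the partner, C1 and O8, adds across C2 and C4. Two bonds form, C2-C1 and C4-O8. In the drawn product C7-C6 rises to a double bond, while C2-C7, C6-C4 and C1-O8 each drop to a single bond. The changed group therefore sits directly on an atom that gains a bond.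

Does that group touch the barrier? Does it touch both new bonds, or C4-O8 alone? And where does the step end?

The setting, unless another is named: electronic energy, ωB97M-V/def2-TZVP//B3LYP-D3(BJ)/def2-SVP, the gas phase, with a barrier measured from the separated molecules. In the calculation, from the methoxy member to the chloro member the barrier in electronic energy above the separated molecules at ωB97M-V/def2-TZVP//B3LYP-D3(BJ)/def2-SVP in the gas phase goes up by 8.9 kcal/mol, from 10.7 kcal/mol to 19.6 kcal/mol.

Now the transition state of each member, endo in both. The bond orders are of Wiberg's kind, in the IAO basis, at B3LYP-D3(BJ)/def2-SVP. The group stands on C4. The bond to ask about next is C4-O8: how long is it in each member? C4-O8 at the transition state of the chloro member, 2.06 Å, is shorter than that bond at the transition state of the methoxy member, 2.20 Å. And the other new bond, C2-C1, along with the overall progress of the two? The two members are about the same in the C2-C1 distance and the mean share of their change in bond order that the two forming bonds have made, all at the transition state.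

Which of the two new bonds has come further inside each member? C2-C1 is further along than C4-O8 at the transition state of the chloro member, and at the transition state of the methoxy member, C2-C1 is further along than C4-O8. How evenly do they change? The synchronicity at the transition state of the chloro member, 0.71, is larger than that at the transition state of the methoxy member, 0.56. As for the place of the saddle point on the path, the transition state is central in both members.

Then the far side of the step, the finished bicyclic products. Here the reaction energy in electronic energy between the separate, relaxed molecules of the two sides at ωB97M-V/def2-TZVP//B3LYP-D3(BJ)/def2-SVP in the gas phase for the chloro member, -4.7 kcal/mol, is higher than that for the methoxy member, -10.0 kcal/mol.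

And how does the C4-O8 distance at the transition state stand beside the barrier?

In this pair the lower barrier in electronic energy above the separated molecules at ωB97M-V/def2-TZVP//B3LYP-D3(BJ)/def2-SVP in the gas phase goes with the longer C4-O8 distance at the transition state.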